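Notes to self on the formate shift in `[O:6]=[CH:7][O:3][CH2:1][C:5]#[CH:8]`, going to `[O:6]([CH:8]=[C:5]=[CH2:1])[CH:7]=[O:3]`.

What the drawing shows. C1 is a methylene carbon, bonded to the ester oxygen O3 on one side and to the alkyne carbon C5 on the other. C8 is the terminal alkyne carbon and carries one hydrogen. C7 is the formyl carbon, also with one hydrogen, and it sits between O3 and the carbonyl oxygen O6. Counting round gives O6, C7, O3, C1, C5, C8, so the reacting atoms make a ring of six in the transition state. O6-C8 forms. O3-C1 breaks. C5-C8 drops to a double bond and C1-C5 rises to a double bond, which leaves an allene. In the formate part C7-O3 rises to a double bond and O6-C7 drops to a single bond, so the carbonyl changes sides.

What one would expect with the structures alone. The forecaster reasoned that nothing passes between fragments, so no intermediate should collect and the path should run in a single sweep. The forecaster argued that the formate should leave readily and that stretching the bond from the ester oxygen to the methylene carbon would be the cheap motion. It thought, mistakenly, that cation character growing on the methylene carbon would be spread over the two alkyne carbons; resonance shares it only with the terminal one, C8. The forecaster held that the linear alkyne end would have to bend for good overlap, so the new bond to the carbonyl oxygen should come second. The forecaster judged reactant and product to be close in stability, so the transition state should sit in the middle of the path. For the barrier, the forecaster expected a cost from the bent alkyne in the ring and from partial charge separation.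

Conventions, so I do not mix things up when I reread this: by bond order is meant the Wiberg bond order in the IAO basis, by charge the IAO charge, and what follows is electronic energy at B3LYP-D3(BJ)/def2-SVP in the gas phase wherever nothing else is named, with each barrier counted from the minimum at the reactant end of the path.

Now along the path, watching the two oxygen-carbon contacts at either end of the three-carbon chain. At the top of the profile, at 45% of the stretch of the path in which the bonds change the electronic energy at B3LYP-D3(BJ)/def2-SVP in the gas phase is 40.4 kcal/mol above the minimum at the reactant end of the path, with O6-C8 at 1.72 Å (bond order 0.53), O3-C1 at 1.69 Å (0.59). As for the location of that top, the transition state lies at 45% of the stretch of the path in which the bonds change. On the position: the blind forecast that the transition state would be central holds: judged by how far the bond changes have come, the transition state is central.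

Next thing to check is where each of the two bonds passes its own midpoint. In the calculation O6-C8 reaches half of its change at 42% of the stretch of the path in which the bonds change, and O3-C1 reaches half of its change at 55% of that stretch. On the sequence: the blind forecast that O3-C1 would change before O6-C8 along the path has the numbers leaning against it: they put O6-C8 ahead, though not by enough on every measure for a firm call.

Then look near the product end, where the allenyl formate should be recognisable. The calculation gives that at 97% of the stretch of the path in which the bonds change the electronic energy at B3LYP-D3(BJ)/def2-SVP in the gas phase is 19.6 kcal/mol above the minimum at the reactant end of the path, with O6-C8 at 1.42 Å (bond order 0.92), O3-C1 at 2.24 Å (0.07). On the shape of the profile: the blind forecast that the path would run in one stage holds: the path has a single stage.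

Finally, how high is it? For the path itself the calculation gives a barrier of 40.4 kcal/mol in electronic energy above the minimum at the reactant end of the path at B3LYP-D3(BJ)/def2-SVP in the gas phase. Single points on the same geometries give a barrier of 43.3 kcal/mol in electronic energy above the minimum at the reactant end of the path at ωB97M-V/def2-TZVP//B3LYP-D3(BJ)/def2-SVP in the gas phase. On the height: the blind forecast of 32.0 kcal/mol for the barrier in electronic energy above the minimum at the reactant end of the path at B3LYP-D3(BJ)/def2-SVP in the gas phase came out 8.4 kcal/mol too low.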